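`C[N:9]=[N+:2]=[N-:4].Clc1ccc(C[C:1]#[CH:3])cc1`

A methyl group sits on N9 at one end of the azide `C[N:9]=[N+:2]=[N-:4]`, and N4 at the other end carries no substituent. The alkyne `Clc1ccc(C[C:1]#[CH:3])cc1` bears a hydrogen on C3 and, on C1, a methylene that links it to a para-chlorophenyl ring. The step as drawn is `C[N:9]=[N+:2]=[N-:4].Clc1ccc(C[C:1]#[CH:3])cc1>>C[n:9]1[n:2][n:4][cH:3][c:1]1Cc1ccc(Cl)cc1`. As drawn, from left to right, this step is a 1,3-dipolar cycloaddition of an azide to an alkyne. Two bonds form, N9-C1 and N4-C3, and at the transition state the reacting atoms form a ring of five atoms. In the product `C[n:9]1[n:2][n:4][cH:3][c:1]1Cc1ccc(Cl)cc1` the methyl group on N9 and the benzyl group on C1 stand on neighbouring ring atoms.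

The forecaster reasoned that the methylene would insulate the chlorinated ring from the alkyne. It judged that the alkyne would therefore behave as an unactivated one. The forecaster thought that the neighbouring methyl and benzyl groups would make this path the costlier one. The exchange of the triple bond and the azide pi system for a triazole with two new sigma bonds was expected to release energy.

What follows is electronic energy at ωB97M-V/def2-TZVP on geometries from B3LYP-D3(BJ)/def2-SVP in the gas phase, with each barrier counted from the separated molecules, wherever nothing else is named. The calculation gives an 18.1 kcal/mol barrier in electronic energy above the separated molecules at ωB97M-V/def2-TZVP//B3LYP-D3(BJ)/def2-SVP in the gas phase. As for the height of this saddle point, the blind forecast of 26.0 kcal/mol for the barrier in electronic energy above the separated molecules at ωB97M-V/def2-TZVP//B3LYP-D3(BJ)/def2-SVP in the gas phase was 7.9 kcal/mol too high.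

Zero-point energy comes in next, with a 19.0 kcal/mol barrier in electronic energy with zero-point energy above the separated molecules at ωB97M-V/def2-TZVP//B3LYP-D3(BJ)/def2-SVP in the gas phase. Enthalpy brings an 18.5 kcal/mol barrier in enthalpy above the separated molecules at ωB97M-V/def2-TZVP//B3LYP-D3(BJ)/def2-SVP in the gas phase. The free energy of activation is the free-energy difference between the saddle point and the state from which the count starts, the quantity that enters a rate constant. The harmonic treatment gives a 31.4 kcal/mol barrier in free energy (harmonic, 1 atm) above the separated molecules at ωB97M-V/def2-TZVP//B3LYP-D3(BJ)/def2-SVP in the gas phase. Low modes after Grimme give a 32.1 kcal/mol barrier in free energy (low modes after Grimme, 1 atm) above the separated molecules at ωB97M-V/def2-TZVP//B3LYP-D3(BJ)/def2-SVP in the gas phase. The other standard state gives a 29.5 kcal/mol barrier in free energy (harmonic, 1 M) above the separated molecules at ωB97M-V/def2-TZVP//B3LYP-D3(BJ)/def2-SVP in the gas phase. With low modes after Grimme, that standard state gives a 30.3 kcal/mol barrier in free energy (low modes after Grimme, 1 M) above the separated molecules at ωB97M-V/def2-TZVP//B3LYP-D3(BJ)/def2-SVP in the gas phase.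

The count can also start from the complex that the two partners form. From there the calculation finds a 24.0 kcal/mol barrier in electronic energy above the complex of the two partners at ωB97M-V/def2-TZVP//B3LYP-D3(BJ)/def2-SVP in the gas phase. Counted from the complex of the two partners the barrier in electronic energy at B3LYP-D3(BJ)/def2-SVP in the gas phase is 7.3 kcal/mol higher than counted from the separated molecules. One caution: in a basis of this size each partner borrows the other's basis functions once the two are close, which lowers the complex and the transition state by a few kcal/mol against the separated molecules (basis-set superposition).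

The step has a reaction energy that comes to -70.8 kcal/mol in electronic energy between the minima at the two ends of the path at ωB97M-V/def2-TZVP//B3LYP-D3(BJ)/def2-SVP in the gas phase. The path shows a reaction energy that comes to -69.4 kcal/mol in electronic energy between the minima at the two ends of the path at B3LYP-D3(BJ)/def2-SVP in the gas phase. The two sides have a reaction energy that comes to -76.7 kcal/mol in electronic energy between the separate, relaxed molecules of the two sides at ωB97M-V/def2-TZVP//B3LYP-D3(BJ)/def2-SVP in the gas phase. The blind forecast of -62.0 kcal/mol for the reaction energy in electronic energy between the separate, relaxed molecules of the two sides at ωB97M-V/def2-TZVP//B3LYP-D3(BJ)/def2-SVP in the gas phase was 14.7 kcal/mol too high.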